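Bonds to make and break, on the labelled atoms of `C[C:5](=O)[O:4]/[C:1](C)=[N:6]/C1OCCO1>>C[C:5](=O)[N:6](C1OCCO1)[C:1](C)=[O:4]`: N6-C5 forms and O4-C5 breaks. As drawn, from left to right, this step is a Mumm rearrangement. In the reactant, O4 links two carbons: C5, the carbonyl carbon of an acetyl group, and C1, which bears a methyl group and a double bond to N6. N6 is also bonded to a carbon of a dioxolane ring, the one that stands between the two ring oxygens. That ring has five members, three carbons and two oxygens. The acetyl carbon C5, with its methyl group and its doubly bonded oxygen, passes from O4 to N6. C1-O4 rises to a double bond, and C1-N6 drops to a single bond. The product is an imide: N6 holds the ring carbon and two acetyl groups, one built on C5 and one built on C1. O4 is now the carbonyl oxygen of the acetyl group on C1. Every barrier here is an electronic energy at B3LYP-D3(BJ)/def2-SVP; as its zero a barrier has the reactant at its lowest located minimum; the structures are the gas-phase ones throughout, and a solvent model is laid on them in single-point calculations. From a conductor-like polarizable continuum model of acetonitrile to the SMD (solvation model based on density) continuum model of acetonitrile this step's barrier goes from 16.8 kcal/mol to 16.3 kcal/mol, a shift of -0.5 kcal/mol with the change of model. In the class as counted, 155 steps, the median of the shifts is -0.5 kcal/mol, and -0.8 kcal/mol to -0.3 kcal/mol is the span of eight in ten; this step is one of the counted; it lies within that span. With a further step of the class in view, the class's rule gives that step's barrier in the SMD model of acetonitrile as the one in the conductor-like model of acetonitrile less 0.5 kcal/mol; the margin on that is 0.3 kcal/mol (so far does the span reach from its median); the margin tells how well the one model's barrier can stand in for the other's, nothing on either model's accuracy; with 0.3 kcal/mol of margin on 0.5 kcal/mol, eight cases of ten share the sign of the shift, while its size runs from -0.8 kcal/mol to -0.3 kcal/mol. For the step at hand, 16.8 kcal/mol less 0.5 kcal/mol gives 16.3 kcal/mol, the very value computed in the SMD model of acetonitrile, to the tenth; the barrier in the conductor-like model of acetonitrile, left as it is, lies 0.5 kcal/mol from the value computed in the SMD model of acetonitrile.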